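Three bonds change in `CC(C)C(C)(C)[C:3]#[CH:7].C[S:5][OH:9]>>CC(C)C(C)(C)[C:3](=[CH2:7])[S@@:5](C)=[O:9]`: C7-H9 and C3-S5 form, and O9-H9 breaks. The step drawn here, read from left to right, is a syn addition of a sulfenic acid to an alkyne over five centres, giving the vinyl sulfoxide. The alkyne `[CH:7]#[C:3]C(C)(C)C(C)C` ends in C7, which carries one hydrogen and is triply bonded to C3. The only substituent of the alkyne stands on C3: a carbon bearing two methyl groups and an isopropyl group. The sulfenic acid `C[S:5][OH:9]` has a methyl group on S5, and S5 is joined to O9, which carries H9. H9 passes from O9 to C7, and S5 takes up C3 as a new partner. The C7-C3 triple bond of the alkyne becomes a double bond. In the vinyl sulfoxide `[CH2:7]=[C:3]([S@@:5](C)=[O:9])C(C)(C)C(C)C`, C7 is a methylene end with two hydrogens, one of them the former H9. S5 there bears the methyl group, C3 and O9, with a double bond drawn to O9, and it is a stereocentre with one configuration given in the drawing.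

The zero of every barrier is the separated molecules; every structure stays as optimised in the gas phase; a solvent model changes the energy alone; the barriers told here are electronic energies, all at B3LYP-D3(BJ)/def2-SVP. For this step the calculation gives a barrier of 7.1 kcal/mol in the gas phase and of 8.6 kcal/mol in a conductor-like polarizable continuum model of toluene, and the shift is +1.5 kcal/mol. In the class as counted, 338 steps, this change of medium moves the barrier by +1.8 kcal/mol in the median; +1.4 kcal/mol to +2.1 kcal/mol covers eight of ten steps; this step is one of the counted; it lies within that span. Should a further step of the class come up, add 1.8 kcal/mol to its barrier in the gas phase to estimate the one in the conductor-like model of toluene, in most cases within 0.4 kcal/mol (so far does the span reach from its median); the margin is on the shift alone, not on how true the continuum model is. For the step at hand, 7.1 kcal/mol plus 1.8 kcal/mol gives 8.9 kcal/mol; computed in the conductor-like model of toluene, the barrier is 8.6 kcal/mol, and that leaves 0.3 kcal/mol, inside the margin; without the 1.8 kcal/mol of the rule the gap is 1.5 kcal/mol.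

How often such an estimate holds was counted on some computed cases of the class; for further cases it may hold less often.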